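At the reactant end of the path two separate molecules lie side by side in a complex. One is `FC(F)(F)[C:6]#[N+:1][O-:5]`, in which C6 carries the trifluoromethyl group and is drawn with a triple bond to the positively charged N1, and N1 in turn holds the negatively charged O5. The other is `COC(=O)[C:4](CO)=[CH2:2]`, an alkene whose substituted carbon C4 bears both the methyl ester group and the hydroxymethyl group, while C2 is an unsubstituted methylene end. The product is `COC(=O)[C@@:4]1(CO)[C:6](C(F)(F)F)=[N:1][O:5][CH2:2]1`, a ring of five atoms in which C6, N1, O5, C2 and C4 are linked in that sequence.

Comparing the drawings gives the list of changes. C6-C4 forms and O5-C2 forms, and these two new bonds close the ring. C6-N1 drops to a double bond. C4-C2 drops to a single bond. C4 ends with four different substituents and becomes a stereocentre. At the transition state the reacting atoms form a ring of five atoms, and the ester carbonyl group is s-trans to the reacting C4-C2 double bond.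

Several questions are open. How many stages does the path have? Where on it does the transition state lie? How high is the barrier? How far has each of the two new bonds come at a given point?

Two conventions are needed to follow the answers. For the bonds, by bond order is meant the Wiberg bond order in the IAO basis. For the heights, energies are given in electronic energy at B3LYP-D3(BJ)/def2-SVP in the gas phase, unless something else is named, and a barrier is counted from the complex of the two partners.

On the number of stages, the path has a single stage. The path can then be read from the two contacts that close the ring, one between the carbon atoms and one between oxygen and the methylene carbon. The place to look on the way up is the pair of gaps between the two molecules: 24% into the stretch of the path in which the bonds change, the electronic energy at B3LYP-D3(BJ)/def2-SVP in the gas phase stands at 12.7 kcal/mol above the complex of the two partners; C6-C4 is 2.39 Å long (bond order 0.15), O5-C2 is 2.38 Å long (0.15).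

The next thing to locate is the top of the profile. In the calculation, the transition state lies at 35% of the stretch of the path in which the bonds change, and judged by how far the bond changes have come, the transition state is early. The climb to this saddle point comes out as a 13.8 kcal/mol barrier in electronic energy above the complex of the two partners at B3LYP-D3(BJ)/def2-SVP in the gas phase. A single-point energy on the same geometry gives a 15.7 kcal/mol barrier in electronic energy above the complex of the two partners at ωB97M-V/def2-TZVP//B3LYP-D3(BJ)/def2-SVP in the gas phase.

Beyond the saddle point the question is where each new bond passes the midpoint of its change. For the carbon-carbon contact, C6-C4 reaches half of its change at 52% of the stretch of the path in which the bonds change. For the oxygen-carbon contact, O5-C2 reaches half of its change at 54% of that stretch.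

What remains is the product end, where the five atoms are joined in the ring and the two contacts can be read as bonds of the heterocycle: 98% into the stretch of the path in which the bonds change, the electronic energy at B3LYP-D3(BJ)/def2-SVP in the gas phase stands at 28.5 kcal/mol below the complex of the two partners; C6-C4 is 1.63 Å long (bond order 0.91), O5-C2 is 1.57 Å long (0.86).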